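`C[Se@:6]([CH2:8][C:2](c1ccco1)=[CH2:1])=[O:3]`

Take the ring of five atoms in which the bonds change: O3, Se6, C8, C2 and C1. Here is the reaction as drawn: `C[Se@:6]([CH2:8][C:2](c1ccco1)=[CH2:1])=[O:3]>>C[Se:6][O:3][CH2:1][C:2](c1ccco1)=[CH2:8]`. As drawn, from left to right, this step is a [2,3]-sigmatropic rearrangement of an allylic sulfoxide or selenoxide (the Mislow-Evans type).

Compare the two sides with me. On the left, Se6 carries a methyl group, the oxygen O3 and the methylene carbon C8. C8 is bonded to C2, which carries a furan ring and is double-bonded to the terminal carbon C1. Four links of your ring are drawn there: Se6-O3, C8-Se6, C2-C8 and C1-C2. The fifth link, C1-O3, is missing. Now the right side. O3 is bonded to Se6 and to C1, Se6 keeps its methyl group, and C8 is the terminal carbon of the double bond. Read together, the two sides tell you that C1-O3 forms and C8-Se6 breaks. C2-C8 rises to a double bond, C1-C2 drops to a single bond, and Se6-O3 drops to a single bond. The furan ring and the methyl group stay outside the ring of five.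

Before we walk the path, two conventions. What follows is electronic energy at B3LYP-D3(BJ)/def2-SVP in the gas phase, with each barrier counted from the minimum at the reactant end of the path, wherever nothing else is named. By bond order is meant the Wiberg bond order in the IAO basis, by charge the IAO charge.

Look at the atoms C1 and O3 and at the bond C8-Se6. 3% of the way along the stretch of the path in which the bonds change, the electronic energy at B3LYP-D3(BJ)/def2-SVP in the gas phase lies 2.9 kcal/mol above the minimum at the reactant end of the path; C1-O3 measures 2.60 Å (bond order 0.08), C8-Se6 measures 2.11 Å (0.73).

Where does the transition state lie? The transition state is reached at 41% of the stretch of the path in which the bonds change.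

How high is that saddle point? The calculation gives a barrier that comes to 9.2 kcal/mol above the minimum at the reactant end of the path, in electronic energy at B3LYP-D3(BJ)/def2-SVP in the gas phase. Beside it stands a barrier that comes to 16.2 kcal/mol above the minimum at the reactant end of the path, in electronic energy at ωB97M-V/def2-TZVP//B3LYP-D3(BJ)/def2-SVP in the gas phase.

How far have the two bonds gone there? The two forming and breaking bonds have made 38% of their change in bond order at the transition state, on average: by that measure (under 40% early, over 60% late) it is early; where it lies on the way, in per cent of the stretch, is another measure.

Now the profile as a whole. The path has a single stage.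

Where does the energy stand past the saddle point, and what have C1-O3 and C8-Se6 become there? 76% of the way along the stretch of the path in which the bonds change, the electronic energy at B3LYP-D3(BJ)/def2-SVP in the gas phase lies 3.7 kcal/mol below the minimum at the reactant end of the path; C1-O3 measures 1.52 Å (bond order 0.87), C8-Se6 measures 2.68 Å (0.15). The point at 76% of that stretch is not the path's end: its energy stands 15.9 kcal/mol above the minimum at the product end of the path. The step comes out with a -19.6 kcal/mol reaction energy between the minima at the two ends of the path, in electronic energy at B3LYP-D3(BJ)/def2-SVP in the gas phase.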